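In the alkyne `[CH:1]#[C:9]CC(C)C`, the terminal carbon C1 bears one hydrogen, and the internal carbon C9 bears an isobutyl group, joined through its methylene carbon. In the sulfenic acid `C[S:2][OH:7]`, S2 bears a methyl group and O7, and O7 bears H7. The step as drawn is `CC(C)C[C:9]#[CH:1].C[S:2][OH:7]>>CC(C)C[C:9](=[CH2:1])[S@@:2](C)=[O:7]`. The step drawn here, read from left to right, is a syn addition of a sulfenic acid to an alkyne over five centres, giving the vinyl sulfoxide. The O7-H7 bond breaks, and H7 passes to the terminal carbon in a new C1-H7 bond. S2 bonds to the internal carbon, the new bond being C9-S2, and the C1-C9 triple bond becomes a double bond. In the product `[CH2:1]=[C:9](CC(C)C)[S@@:2](C)=[O:7]`, C1 is a methylene end with two hydrogens, C9 carries the isobutyl group and the sulfur, and S2, a stereocentre as drawn, carries the methyl group and a double bond to O7. Both barriers are electronic energies in the gas phase, counted from the separated molecules, on geometries from B3LYP-D3(BJ)/def2-SVP. At M06-2X/def2-TZVP this step's barrier is 14.0 kcal/mol, at ωB97M-V/def2-TZVP 13.4 kcal/mol: a move by -0.6 kcal/mol. The median move among 338 steps of its class computed alike is -0.6 kcal/mol; between -1.1 kcal/mol and -0.3 kcal/mol fall eight of ten moves: this step lies inside that span. For a next step of this class computed alike, add the class's median to its barrier at M06-2X/def2-TZVP and allow 0.5 kcal/mol either way for the barrier at ωB97M-V/def2-TZVP: it held in eight of ten or more of these steps. Taken as it is, this step's barrier at M06-2X/def2-TZVP misses the one at ωB97M-V/def2-TZVP by 0.6 kcal/mol; the median puts the sum at 13.4 kcal/mol, a distance of 0.0 kcal/mol: within the allowance. This step is itself among the 338 steps counted.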